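Start with the groups beside the join in this naphthyl trihydroxytropone: `[c:9]1([cH:6]ccc2ccc[cH:5][c:7]12)-[c:10]1[c:8](c(c(O)c(=O)c[cH:4]1)O)[OH:1]`. Of the four atoms beside the axis, C6 bears a hydrogen, C7 belongs to a fused ring, C4 bears a hydrogen and C8 bears a hydroxy group. The moving part is C9-C10, the bond from the seven-membered ring to the naphthalene. The motion is a turn about the bond that joins two aromatic rings, by way of the flat form. Going through the plane brings C7 past C4 and C6 past C8. The source of both geometries and energies is OrbMol v2, which is a neural network potential.

The forecaster read the hydroxy groups as a chain of internal hydrogen bonds running toward the carbonyl, with the hydrogen of the hydroxy group on C8 pointing away from the naphthalene, and judged that this chain stayed intact through the turn and added little to the barrier. At the start the forecaster pictured the rings strongly twisted, with the peri hydrogen H5 and H6 on the naphthalene side facing the hydroxy group on C8 and H4 on C4. The forecaster mistakenly took the wide internal angles of the seven-membered ring to splay its substituents away from the bond (they in fact push the flanking ones toward it), and from that premise argued for a twist a little below that of a comparable six-membered system. In the flat form the forecaster took H5 against H4 as the hardest contact, a peri hydrogen pressing on an ortho hydrogen. H6 against the oxygen on C8 looked milder, perhaps even slightly attractive, and this pairing seemed the easier of the two passages. The forecaster supposed that bending the bond C9-C10 and widening angles relieved the strain, with some conjugation gained in the flat form, and settled on a moderate barrier.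

The potential was fitted to ωB97M-V/def2-TZVPD. At the saddle point the twist about C9-C10 comes to 17°; it is about 70° in the first minimum and about 70° in the second minimum. For the twist at the start the forecast stood at 62°, about 8° too narrow. On the edge where C7 faces C4, the closest contact at the transition state is H5···H4 at 1.64 Å. Where C6 passes C8, H6···O1 closes to 2.06 Å in the transition state. At the transition state the angle C6-C9-C10 comes to 118°; it is 120° in the first minimum and 120° in the second minimum. C9-C10 runs from 1.50 Å through 1.51 Å at the saddle point to 1.50 Å. Numbers mean gas-phase electronic energy, counted from the starting minimum, where nothing else is named. The turn meets a 23.9 kcal/mol barrier in electronic energy and a barrier of 25.2 kcal/mol in free energy at 298 K, Grimme's treatment of low modes. One starting conformer underlies the barrier. The guess for the barrier in electronic energy, 9.5 kcal/mol, was 14.4 kcal/mol too low. The end minus the start is 0.2 kcal/mol in electronic energy, too little to call one the lower. In free energy at 298 K, the end minus the start is 0.1 kcal/mol. A second flat form, C7 beside C8, was left out.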